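Look at the reaction as drawn: `CO/[CH:2]=[CH:3]/[CH:6]=[CH2:7].O=C[C:9](Cl)=[CH2:8]>>CO[C@H:2]1[CH:3]=[CH:6][CH2:7][CH2:8][C@:9]1(Cl)C=O`. Which groups sit on the reacting atoms? C2 carries a methoxy group, and C9 carries a chlorine atom and a formyl group. C7 and C8 are methylene ends, and C3 and C6 each carry a single hydrogen. What must change? Two bonds form, C7-C8 and C2-C9, and a six-membered ring closes in the product. C6-C3 rises to a double bond. C3-C2, C7-C6 and C8-C9 each drop to a single bond. The step drawn here, read from left to right, is a Diels-Alder reaction.

The saddle point we are following is exo, with the formyl group s-cis to the C8-C9 double bond, and its reacting atoms form a ring of six atoms. It and the minima on both sides were optimised at B3LYP-D3(BJ)/def2-SVP, and each of the other levels you will meet today is a single point on those geometries. Now two questions for you. How high is the barrier at this saddle point? And how far does that number differ from level to level? For everything that comes, the level is B3LYP-D3(BJ)/def2-SVP in the gas phase, the energies are given in electronic energy and a barrier is counted from the separated molecules, unless something else is named.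

We take the differences first, one change of name at a time. What happens when you keep the functional and its dispersion term and change the basis set? Set against B3LYP-D3(BJ)/def2-SVP, B3LYP-D3(BJ)/6-31G(d)//B3LYP-D3(BJ)/def2-SVP moves the barrier, counted from the separated molecules, by 0.5 kcal/mol: the two values count as about the same; both barriers are in electronic energy in the gas phase. Stay with that basis set for the next level. Set against B3LYP-D3(BJ)/def2-SVP, B3LYP/6-31G(d)//B3LYP-D3(BJ)/def2-SVP raises the barrier, counted from the separated molecules, by 9.5 kcal/mol; both barriers are in electronic energy in the gas phase. Now go to a second functional, on the basis set of the geometry's own level. Set against B3LYP-D3(BJ)/def2-SVP, ωB97X-D/def2-SVP//B3LYP-D3(BJ)/def2-SVP raises the barrier, counted from the separated molecules, by 4.8 kcal/mol; both barriers are in electronic energy in the gas phase. One level remains, with that second functional on the remaining basis set. Set against B3LYP-D3(BJ)/def2-SVP, ωB97X-D/6-311+G(d,p)//B3LYP-D3(BJ)/def2-SVP raises the barrier, counted from the separated molecules, by 6.2 kcal/mol; both barriers are in electronic energy in the gas phase.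

What, then, are the barriers themselves? Your reference point is a 5.6 kcal/mol barrier in electronic energy above the separated molecules at B3LYP-D3(BJ)/def2-SVP in the gas phase. In the same order of levels, the first single point shows a 5.1 kcal/mol barrier in electronic energy above the separated molecules at B3LYP-D3(BJ)/6-31G(d)//B3LYP-D3(BJ)/def2-SVP in the gas phase. The next one shows a 15.1 kcal/mol barrier in electronic energy above the separated molecules at B3LYP/6-31G(d)//B3LYP-D3(BJ)/def2-SVP in the gas phase. With the second functional, you read a 10.4 kcal/mol barrier in electronic energy above the separated molecules at ωB97X-D/def2-SVP//B3LYP-D3(BJ)/def2-SVP in the gas phase. The remaining level gives an 11.8 kcal/mol barrier in electronic energy above the separated molecules at ωB97X-D/6-311+G(d,p)//B3LYP-D3(BJ)/def2-SVP in the gas phase.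

Now the reaction energies, the relaxed product set against the separated reactants. Begin again at the reference, where you find a -39.2 kcal/mol reaction energy in electronic energy between the separate, relaxed molecules of the two sides at B3LYP-D3(BJ)/def2-SVP in the gas phase. The two single points that share a basis set give a -39.5 kcal/mol reaction energy in electronic energy between the separate, relaxed molecules of the two sides at B3LYP-D3(BJ)/6-31G(d)//B3LYP-D3(BJ)/def2-SVP in the gas phase and a -29.8 kcal/mol reaction energy in electronic energy between the separate, relaxed molecules of the two sides at B3LYP/6-31G(d)//B3LYP-D3(BJ)/def2-SVP in the gas phase. The second functional, in the order you know by now, brings a -45.5 kcal/mol reaction energy in electronic energy between the separate, relaxed molecules of the two sides at ωB97X-D/def2-SVP//B3LYP-D3(BJ)/def2-SVP in the gas phase and a -41.5 kcal/mol reaction energy in electronic energy between the separate, relaxed molecules of the two sides at ωB97X-D/6-311+G(d,p)//B3LYP-D3(BJ)/def2-SVP in the gas phase.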